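The 2-furyl member: `COC(=O)[C:7](S(C)(=O)=O)=[N+:4]=[N-:8].c1coc([C:2]#[CH:6])c1>>COC(=O)[C@@:7]1(S(C)(=O)=O)[N:4]=[N:8][CH:6]=[C:2]1c1ccco1`. The cyanomethyl member: `COC(=O)[C:7](S(C)(=O)=O)=[N+:4]=[N-:8].N#CC[C:2]#[CH:6]>>COC(=O)[C@@:7]1(S(C)(=O)=O)[N:4]=[N:8][CH:6]=[C:2]1CC#N`.

The two reactions drawn here belong to one class: read from left to right, each is a 1,3-dipolar cycloaddition of a diazo compound to an alkyne.

The diazo compound is the same in the 2-furyl member and the cyanomethyl member. Its central carbon, C7, carries a methyl ester, a methylsulfonyl group and the diazo unit, with N4 bonded to C7 and N8 at the end of the chain. Each alkyne has a hydrogen on its terminal carbon, C6, and a substituent on its inner carbon, C2.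

At the bench I would read the drawing like this. Two bonds form in each reaction, C7-C2 and N8-C6, and no bond breaks outright. The C7-N4 bond drops to a single bond, and the C2-C6 triple bond drops to a double bond. The N4-N8 bond is drawn double in both the diazo compound and the product.

The one group that differs sits directly on C2, an atom that takes on a new bond. In the 2-furyl member it is a furan ring, attached to C2 through the ring carbon next to the ring oxygen. In the cyanomethyl member it is a methylene carrying a cyano group, attached to C2 through the methylene carbon.

Each product is a five-membered ring of C7, N4, N8, C6 and C2, with double bonds at N4-N8 and C2-C6. C7 is a ring carbon holding the ester and the methylsulfonyl group, C6 holds its hydrogen, and C2 holds the changed group.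

The zero of both barriers is the separated molecules; electronic energy and the level B3LYP-D3(BJ)/def2-SVP hold for every barrier here; each structure is the one optimised in the gas phase, and the solvent model is laid on it by a single point; two barriers that lie 1.0 kcal/mol or less apart count as too close to call.

In the gas phase, the 2-furyl member has a barrier of 13.2 kcal/mol and the cyanomethyl member one of 9.6 kcal/mol: the cyanomethyl member has the lower one, by 3.6 kcal/mol.

The 2-furyl member comes to a barrier of 15.0 kcal/mol in a conductor-like polarizable continuum model of acetonitrile, the cyanomethyl member to one of 14.5 kcal/mol: 0.5 kcal/mol apart, and so too close to call.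

The change from the gas phase to the conductor-like model of acetonitrile moves the 2-furyl member's barrier by +1.8 kcal/mol and the cyanomethyl member's by +4.9 kcal/mol: the gap (the cyanomethyl member's barrier less the 2-furyl member's) goes from -3.6 kcal/mol to -0.5 kcal/mol and so moves by 3.1 kcal/mol.

For the 326 pairs counted in this class, which 312 reactions make up, by size, the median move is 1.5 kcal/mol for a barrier and 0.6 kcal/mol for a gap, and eight gaps of ten move by 1.4 kcal/mol or less; where the gap is called in the gas phase, in 225 pairs, the order holds in the conductor-like model of acetonitrile in 203, turns in 1 and is too close to call in 21; this pair is among those counted.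

Should a further pair of this class come up, the gap in the conductor-like model of acetonitrile is estimated as the gap in the gas phase, plus or minus 1.4 kcal/mol in eight cases of ten; a barrier by itself moves by 1.5 kcal/mol in the median, at least twice as far as a gap (0.6 kcal/mol); these numbers leave aside how near the continuum model comes to the truth.

Worked on this pair: a move of 3.1 kcal/mol, beyond the 1.4 kcal/mol that eight of ten keep; the pair's order, called in the gas phase, comes too close to call in the conductor-like model of acetonitrile.

How often such an estimate holds was counted on some computed cases of the class; for further cases it may hold less often.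

B3LYP-D3(BJ)/def2-SVP puts the gas-phase barriers too low: on the same geometries ωB97M-V/def2-TZVP gives 20.9 kcal/mol for the 2-furyl member and 17.8 kcal/mol for the cyanomethyl member.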